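Before any number is taken on trust, what do the structures themselves say? In `C[C:9]([C:5](=[O:6])[O:7]O)=[C:8](C)C` the carbon C9 bears a methyl group and the peroxy acid group, whose carbonyl carbon C5 is double-bonded to O6 and single-bonded to O7; O7 in turn carries the hydroxyl oxygen. Next to C9, joined to it by a double bond, stands C8 with two methyl groups. In `C[C:9](=[C:5]=[O:6])[C:8](C)(C)[O:7]O` the hydroperoxy group sits on C8, and C5 is left with only C9 and O6 as neighbours.

Which bonds have to change for that? C8-O7 forms. C5-O7 breaks. C9-C8 drops to a single bond, and C5-C9 rises to a double bond. At the saddle point the atoms C5, O7, C8 and C9 form a ring of four, while O6 stays outside it.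

What has to be fixed before an energy means anything? The convention comes first: the level is B3LYP-D3(BJ)/def2-SVP in the gas phase and the energies are given in electronic energy, unless something else is named; a barrier is counted from the minimum at the reactant end of the path. All geometries come from that level, the saddle point's and those of the two minima beside it, and each further level is a single point on them.

How high is the climb, and what number does each level attach to it? Computed in this way, on the geometries optimised at B3LYP-D3(BJ)/def2-SVP, the saddle point's and those of the minima on both sides, the barrier in electronic energy above the minimum at the reactant end of the path in the gas phase comes to 52.9 kcal/mol at B3LYP-D3(BJ)/def2-SVP, 53.3 kcal/mol at B3LYP/def2-SVP, 57.1 kcal/mol at M06-2X/def2-TZVP and 54.1 kcal/mol at ωB97M-V/def2-TZVP.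

Where does the product end lie against the reactant end? The geometry's own level yields a reaction energy of 23.0 kcal/mol in electronic energy between the minima at the two ends of the path at B3LYP-D3(BJ)/def2-SVP in the gas phase. With the dispersion term left out the result is a reaction energy of 24.0 kcal/mol in electronic energy between the minima at the two ends of the path at B3LYP/def2-SVP//B3LYP-D3(BJ)/def2-SVP in the gas phase. Next stands a reaction energy of 20.3 kcal/mol in electronic energy between the minima at the two ends of the path at M06-2X/def2-TZVP//B3LYP-D3(BJ)/def2-SVP in the gas phase. The remaining level returns a reaction energy of 21.1 kcal/mol in electronic energy between the minima at the two ends of the path at ωB97M-V/def2-TZVP//B3LYP-D3(BJ)/def2-SVP in the gas phase.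

What does the dispersion term do to the barrier? Here at B3LYP-D3(BJ)/def2-SVP, in electronic energy, the D3(BJ) dispersion term moves the barrier, counted from the minimum at the reactant end of the path, by 0.4 kcal/mol, which counts as about the same. How far is each of the other two levels from the geometry's own? For this saddle point, in electronic energy in the gas phase, the change from B3LYP-D3(BJ)/def2-SVP to M06-2X/def2-TZVP//B3LYP-D3(BJ)/def2-SVP raises the barrier, counted from the minimum at the reactant end of the path, by 4.2 kcal/mol. Likewise, in electronic energy in the gas phase, the change from B3LYP-D3(BJ)/def2-SVP to ωB97M-V/def2-TZVP//B3LYP-D3(BJ)/def2-SVP raises the barrier, counted from the minimum at the reactant end of the path, by 1.2 kcal/mol.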